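`CCc1cccc([C:6]#[N+:5][S-:9])c1.CO[CH:7]=[CH2:4]>>CCc1cccc([C:6]2=[N:5][S:9][C@@H:7](OC)[CH2:4]2)c1`

`O=Cc1cccc([C:6]#[N+:5][S-:9])c1.CO[CH:7]=[CH2:4]>>CO[C@@H:7]1[S:9][N:5]=[C:6](c2cccc(C=O)c2)[CH2:4]1`

The two reactions drawn here belong to one class: read from left to right, each is a 1,3-dipolar cycloaddition of a nitrile sulfide to an alkene.

One change between the two drawings: the ethyl member has an ethyl group on the benzene ring of the nitrile sulfide, and the formyl member has a formyl group at that position. Position check, for later me: the group is meta to the ring carbon that holds C6. It is on no atom that gains a bond and on no atom next to one, so it counts as further off.

The molecules, then. Each nitrile sulfide is a three-atom chain hanging off the aryl ring: C6 is bonded to the ring and triply bonded to N5, and N5 is singly bonded to S9, with a formal plus on N5 and a formal minus on S9. The partner in both members is one small alkene: C7 and C4 share the double bond, C7 carries a methoxy group through oxygen, and C4 is a methylene end.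

Bonds, for both members: two bonds form, C6-C4 and S9-C7. C6-N5 drops to a double bond, C4-C7 drops to a single bond, and no bond is drawn as breaking.

Products: each is a neutral five-membered ring of C6, N5, S9, C7 and C4. Nitrogen and sulfur are directly bonded in it, C6 still holds the aryl ring, C4 is a ring methylene, and C7 is a stereocentre bearing the methoxy group.

Both media are asked on one set of geometries, optimised in the gas phase; the kind of energy and the level stay the same throughout: electronic energy, at B3LYP-D3(BJ)/def2-SVP; two barriers that lie 1.0 kcal/mol or less apart count as too close to call; either member's barrier starts from the separated molecules.

In the gas phase the barrier is 4.1 kcal/mol for the ethyl member and 2.9 kcal/mol for the formyl member: the formyl member has the lower one, by 1.2 kcal/mol.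

The ethyl member comes to a barrier of 5.0 kcal/mol in a conductor-like polarizable continuum model of toluene, the formyl member to one of 3.8 kcal/mol, a gap of 1.2 kcal/mol with the formyl member as the lower.

The ethyl member's barrier moves by +0.9 kcal/mol from the gas phase to the conductor-like model of toluene, the formyl member's by +0.9 kcal/mol: taken as the formyl member's barrier less the ethyl member's, the gap is -1.2 kcal/mol before the change and after, no move to the tenth.

Across 522 counted pairs of 364 reactions in this class, a gap moves by 0.3 kcal/mol in the median where a barrier moves by 1.5 kcal/mol (sizes alone), and by 0.6 kcal/mol or less in eight pairs of ten; 284 of the pairs have a gap that is called in the gas phase: in the conductor-like model of toluene the order is kept in 258 of these, turned round in none and too close to call in 26; this pair is among those counted.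

For a further pair of this class, the gap in the gas phase stands for the gap in the conductor-like model of toluene, give or take 0.6 kcal/mol in eight cases of ten; a barrier by itself moves by 1.5 kcal/mol in the median, at least twice as far as a gap (0.3 kcal/mol); none of these numbers says how accurate the continuum model is.

With 0.0 kcal/mol, the move of this pair's gap lies within the 0.6 kcal/mol that eight of ten keep; the order of the two holds, with the formyl member the lower in the gas phase as in the conductor-like model of toluene.

How often such an estimate holds was counted on some computed cases of the class; for further cases it may hold less often.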